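Start with the ring of atoms in which the bonds change, and trace it with me on the reactant `[H]/[N:1]=[C:5](/[NH:6]N)[C:7](C)(N)[CH2:8]C`. From H6 you go to N6, from N6 to C5, from C5 to C7, from C7 to C8, and C8 faces H6 again. N1 hangs on C5 and also takes part. At the saddle point the reacting atoms form a ring of six atoms.

What has to happen? Read the products, `C[CH3:8]` and `C[C@@:7]1(N)[NH:1]/[C:5]1=[N:6]\N`. N6-H6 breaks and C8-H6 forms, so the hydrogen passes from nitrogen to the methylene carbon of the ethyl group. C7-C8 breaks, and that sets the ethyl group free as ethane. C7-N1 forms. What does that new bond close? N1, C5 and C7 are now joined to one another, so the second product holds a three-membered ring. Inside the amidine unit the double bond changes place: C5-N1 drops to a single bond, and N6-C5 rises to a double bond.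

Two bonds break and two bonds form in the same step. How high is the saddle point above the reactant? Where does the product pair lie? And how does the answer depend on the level that is asked?

One convention comes in front of the energies: unless something else is named, an energy here is an electronic energy at B3LYP-D3(BJ)/def2-SVP in the gas phase, and a barrier is counted from the minimum at the reactant end of the path. The geometries of the saddle point and of both minima belong to that level, and there you get a 75.2 kcal/mol barrier in electronic energy above the minimum at the reactant end of the path at B3LYP-D3(BJ)/def2-SVP in the gas phase. For the two ends of the path the computed value is a reaction energy of 41.8 kcal/mol in electronic energy between the minima at the two ends of the path at B3LYP-D3(BJ)/def2-SVP in the gas phase.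

What does the dispersion term do here? In the calculation, at B3LYP-D3(BJ)/def2-SVP, in electronic energy, the D3(BJ) dispersion term moves the barrier, counted from the minimum at the reactant end of the path, by 0.7 kcal/mol, which counts as about the same. With that term left out you read a 74.5 kcal/mol barrier in electronic energy above the minimum at the reactant end of the path at B3LYP/def2-SVP//B3LYP-D3(BJ)/def2-SVP in the gas phase.

Now a single point at another level, which gives an 82.3 kcal/mol barrier in electronic energy above the minimum at the reactant end of the path at M06-2X/def2-TZVP//B3LYP-D3(BJ)/def2-SVP in the gas phase. As for the shift, going from B3LYP-D3(BJ)/def2-SVP to M06-2X/def2-TZVP//B3LYP-D3(BJ)/def2-SVP, in electronic energy in the gas phase, raises the barrier, counted from the minimum at the reactant end of the path, by 7.1 kcal/mol. The remaining level yields an 82.3 kcal/mol barrier in electronic energy above the minimum at the reactant end of the path at ωB97M-V/def2-TZVP//B3LYP-D3(BJ)/def2-SVP in the gas phase. And its shift? Here going from B3LYP-D3(BJ)/def2-SVP to ωB97M-V/def2-TZVP//B3LYP-D3(BJ)/def2-SVP, in electronic energy in the gas phase, raises the barrier, counted from the minimum at the reactant end of the path, by 7.0 kcal/mol.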